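The isocyanic acid `N=[C:4]=[O:3]` carries an imino nitrogen on C4, and C4 is doubly bonded to O3. In the partner `N[O:2][CH:6]=O` the oxygen O2 stands between an amino group and the formyl carbon C6, which bears one hydrogen and a carbonyl oxygen. The product `[H]/N=[C:4](\[O:3][CH:6]=O)[O:2]N` keeps the nitrogen doubly bonded to C4 and shows two single-bonded oxygens on that carbon. O2 still holds its amino group, and O3 now holds the formyl group. Reading the two sides against each other, C4-O2 forms, C6-O3 forms, C6-O2 breaks, and C4-O3 drops to a single bond. The four atoms O2, C4, O3 and C6 make up the ring of the transition state.

From the structures the forecaster reasoned that O2 would reach C4 as the natural point of contact, and that this would place positive character on O2 and push electron density toward O3. The forecaster expected the enriched O3 to bond to C6 in the manner of an addition, and it reasoned that the old bond from C6 to O2 would give way only once C6 had its new partner. The forecaster pictured a saddle point with the new bonds largely made and the old one just beginning to stretch, a transition state it expected to be late. The forecaster held that building both contacts ahead of the cleavage should make the path look like two stages through a single saddle. The forecaster argued that the small ring, a weakly donating oxygen and the cost of breaking an ester bond should make the barrier high.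

Two conventions are needed to follow the path. On the energies, unless something else is named, an energy here is an electronic energy at B3LYP-D3(BJ)/def2-SVP in the gas phase, and a barrier is counted from the complex of the two partners. On the bonds, by bond order is meant the Wiberg bond order in the IAO basis.

What to look at near the reactant end is where O2 stands relative to C4 and where O3 stands relative to C6: at 2% of the stretch of the path in which the bonds change the electronic energy at B3LYP-D3(BJ)/def2-SVP in the gas phase is 15.4 kcal/mol above the complex of the two partners, with C4-O2 at 2.17 Å (bond order 0.08), C6-O3 at 2.46 Å (0.02), C6-O2 at 1.39 Å (0.97). The next thing to look at is the top of the profile, with the same three bonds in view. There, at 41% of that stretch the energy is 43.6 kcal/mol, with C4-O2 at 1.52 Å (bond order 0.70), C6-O3 at 1.97 Å (0.30), C6-O2 at 1.70 Å (0.50). This is the saddle point itself, and the transition state lies at 41% of the stretch of the path in which the bonds change. On its position, the blind forecast that the transition state would be late does not hold: judged by how far the bond changes have come, the transition state is central.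

Do the bonds change one after the other? Between the two new bonds, along the path C4-O2 changes before C6-O3. For the acyl transfer at C6, the blind forecast that C6-O3 would change before C6-O2 along the path has the numbers leaning against it: the bond orders at the saddle point put the breaking of C6-O2 ahead, though not by enough on every measure for a firm call. On the shape of the profile, the forecast that the path would run in two stages does not hold: the path has a single stage.

How high is the climb? The calculation gives a 43.6 kcal/mol barrier in electronic energy above the complex of the two partners at B3LYP-D3(BJ)/def2-SVP in the gas phase. A single-point energy on the same geometries gives a 44.3 kcal/mol barrier in electronic energy above the complex of the two partners at ωB97M-V/def2-TZVP//B3LYP-D3(BJ)/def2-SVP in the gas phase. On the height, the blind forecast of 38.0 kcal/mol for the barrier in electronic energy above the complex of the two partners at B3LYP-D3(BJ)/def2-SVP in the gas phase came out 5.6 kcal/mol too low.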